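I start with the ring in which the bonds change: at the saddle point the reacting atoms form a ring of six atoms, and I read them off the reaction as drawn, `CS[C:6](=[S:3])[O:4][C@H:2](CCC(=O)C(F)(F)F)[CH3:7]>>CS[C:6]([SH:3])=[O:4].O=C(CC[CH:2]=[CH2:7])C(F)(F)F`. I walk round it. H7 is bonded to C7. C7 is bonded to C2. C2 carries O4. O4 is bonded to C6. C6 is double-bonded to S3. From S3 the way back to H7 is the one link that the left side lacks.

Now I list the changes. H7-S3 forms. H7-C7 breaks. C2-O4 breaks. That makes one new bond and two lost ones. C7-C2 rises to a double bond. O4-C6 gains double-bond character. C6-S3 drops to a single bond. The methylthio group stays on C6, and the chain with the ketone and the trifluoromethyl group stays on C2. One molecule goes in and two come out. `CS[C:6](=[O:4])[SH:3]` holds C6, S3, O4 and H7. `[CH2:7]=[CH:2]CCC(=O)C(F)(F)F` holds C2 and C7 as its alkene end.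

As drawn, from left to right, this step is a Chugaev elimination.

I settle the geometry next. The saddle point and the minima on both sides were optimised at B3LYP-D3(BJ)/def2-SVP in the gas phase, and every other level here is a single point on those structures. I have three questions. How far does the barrier differ from level to level? How high is the barrier at each level? What is the reaction energy between the two sides?

I fix the convention now. Unless something else is named, an energy here is an electronic energy at B3LYP-D3(BJ)/def2-SVP in the gas phase and a barrier is counted from the reactant at its lowest located minimum.

I want the shifts in hand before the barriers. I start with the level that keeps the basis set of the geometry's own level. Set against B3LYP-D3(BJ)/def2-SVP, PBE0-D3(BJ)/def2-SVP//B3LYP-D3(BJ)/def2-SVP raises the barrier, counted from the reactant at its lowest located minimum, by 3.3 kcal/mol; both barriers are in electronic energy in the gas phase. Now a level with a different functional and a different basis set. Set against B3LYP-D3(BJ)/def2-SVP, ωB97M-V/def2-TZVP//B3LYP-D3(BJ)/def2-SVP raises the barrier, counted from the reactant at its lowest located minimum, by 7.2 kcal/mol; both barriers are in electronic energy in the gas phase. One more level remains, again with its own functional and basis set. Set against B3LYP-D3(BJ)/def2-SVP, ωB97X-D/6-311+G(d,p)//B3LYP-D3(BJ)/def2-SVP raises the barrier, counted from the reactant at its lowest located minimum, by 5.0 kcal/mol; both barriers are in electronic energy in the gas phase.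

Now the barriers themselves, in the same order, opening with the geometry's own level. With the saddle point and the minima on both sides kept as optimised at B3LYP-D3(BJ)/def2-SVP, the barrier in electronic energy above the reactant at its lowest located minimum in the gas phase comes to 34.5 kcal/mol at B3LYP-D3(BJ)/def2-SVP, 37.8 kcal/mol at PBE0-D3(BJ)/def2-SVP, 41.7 kcal/mol at ωB97M-V/def2-TZVP and 39.5 kcal/mol at ωB97X-D/6-311+G(d,p).

My last question concerns the two separated products against the reactant. For the two sides of the step I note a reaction energy of 19.4 kcal/mol at B3LYP-D3(BJ)/def2-SVP in the gas phase, in electronic energy, between the separate, relaxed molecules of the two sides. Next stands a reaction energy of 22.8 kcal/mol at PBE0-D3(BJ)/def2-SVP//B3LYP-D3(BJ)/def2-SVP in the gas phase, in electronic energy, between the separate, relaxed molecules of the two sides. Then I write down a reaction energy of 15.5 kcal/mol at ωB97M-V/def2-TZVP//B3LYP-D3(BJ)/def2-SVP in the gas phase, in electronic energy, between the separate, relaxed molecules of the two sides. And I close with a reaction energy of 15.4 kcal/mol at ωB97X-D/6-311+G(d,p)//B3LYP-D3(BJ)/def2-SVP in the gas phase, in electronic energy, between the separate, relaxed molecules of the two sides.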